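`C[CH:4](C)[C:2](O)(O)[CH:7]=O`

What does one extra methyl group on C4 do to a step that splits off formaldehyde through a ring of four reacting atoms?

The two reactions are `C[CH:4](C)[C:2](O)(O)[CH:7]=O>>C[C:4](C)=[C:2](O)O.O=[CH2:7]` for the methyl member and `C[CH2:4][C:2](O)(O)[CH:7]=O>>C[CH:4]=[C:2](O)O.O=[CH2:7]` for the hydrogen member. In both, H4 leaves C4 and goes to the aldehyde carbon C7. The bond C4-H4 breaks, C7-H4 forms, and C2-C7 breaks. What remains is an alkene carrying two hydroxyl groups on C2, and C2-C4 rises to a double bond. The varied group sits directly on C4, an atom that gives up a bond in the step. Everything else in the two starting materials, `CC(C)C(O)(O)C=O` and `CCC(O)(O)C=O`, is drawn alike.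

How high is the barrier in each case? Which bonds at the saddle point feel the change on C4? Does the end of the step move as well?

A word on the energies before any of them appears: unless something else is named, an energy here is an electronic energy at ωB97M-V/def2-TZVP on geometries from B3LYP-D3(BJ)/def2-SVP in the gas phase, and a barrier is counted from the minimum at the reactant end of the path. As for the effect of the swap, going from the hydrogen member to the methyl member lowers the barrier in electronic energy above the minimum at the reactant end of the path at ωB97M-V/def2-TZVP//B3LYP-D3(BJ)/def2-SVP in the gas phase by 4.7 kcal/mol, from 69.3 kcal/mol to 64.6 kcal/mol.

Now the transition states, bond by bond. The group stands on C4. The bond to ask about at the start is C4-H4, the one that C4 gives up. The optimised structure of the methyl member has C4-H4 measuring 1.68 Å at the transition state of the methyl member. The hydrogen member shows C4-H4 measuring 1.65 Å at the transition state of the hydrogen member. How does that stretched bond compare with the new bond to C7? In the methyl case, C7-H4 at the transition state of the methyl member, 1.23 Å, is shorter than C4-H4, 1.68 Å. In the other case, C4-H4 at the transition state of the hydrogen member, 1.65 Å, is longer than C7-H4, 1.23 Å.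

Lengths are one way to follow a bond, and bond orders are another; the bond orders are of Wiberg's kind, in the IAO basis, at B3LYP-D3(BJ)/def2-SVP. Where does the carbon-carbon bond C2-C7 stand relative to the hydrogen transfer? By this count, at the transition state of the methyl member, C4-H4 is further along than C2-C7, and C7-H4 is further along than C2-C7 at the transition state of the methyl member. Turning to the hydrogen member, C4-H4 is further along than C2-C7 at the transition state of the hydrogen member, and at the transition state of the hydrogen member, C2-C7 is less advanced than C7-H4. Along the path as a whole, the transition state is central in both members. Set side by side, the two members are about the same in the C7-H4 distance, the C2-C7 distance, the share of its change in bond order that C7-H4 has made, the share of its change in bond order that C4-H4 has made and the share of its change in bond order that C2-C7 has made, all at the transition state.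

Where does the step end? For the products, the reaction energy in electronic energy between the minima at the two ends of the path at ωB97M-V/def2-TZVP//B3LYP-D3(BJ)/def2-SVP in the gas phase for the hydrogen member, 26.4 kcal/mol, and that for the methyl member, 26.0 kcal/mol, are about the same.

The barriers can also be read at the level of the geometries themselves. There the calculation gives a barrier for the methyl member of 60.8 kcal/mol in electronic energy above the minimum at the reactant end of the path at B3LYP-D3(BJ)/def2-SVP in the gas phase. The counterpart is a barrier for the hydrogen member of 66.4 kcal/mol in electronic energy above the minimum at the reactant end of the path at B3LYP-D3(BJ)/def2-SVP in the gas phase.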